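`CO/[CH:8]=[CH:3]/[CH:7]=[CH2:9].C[N:5]=[O:2]`

Two new bonds have to be made in this step, C8-N5 and C9-O2, and none of the bonds drawn in the starting materials is lost outright. The diene `CO/[CH:8]=[CH:3]/[CH:7]=[CH2:9]` carries its methoxy group on C8, at one end of the four-carbon chain that runs through C3 and C7 to the methylene end C9. Its partner is the nitroso compound `C[N:5]=[O:2]`, in which N5 bears a methyl group and is doubly bonded to O2. In the product `CO[C@@H:8]1[CH:3]=[CH:7][CH2:9][O:2][N:5]1C` the nitrogen is attached to the methoxy-bearing carbon and the oxygen to the former methylene end. As drawn, C8-C3 drops to a single bond, C7-C9 drops to a single bond, and N5-O2 drops to a single bond, while C3-C7 rises to a double bond. The product is therefore a six-membered heterocycle with one ring double bond.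

At the saddle point the reacting atoms form a ring of six atoms, and the arrangement located is the exo one. The saddle point and the minima on both sides were optimised at B3LYP-D3(BJ)/def2-SVP in the gas phase; every other level discussed below is a single point on those structures. Two questions are then open. How high is the barrier at the level of the geometries? And how far does that number differ when the same structures are evaluated at other levels?

A convention is needed before any energy is quoted: barriers are counted from the separated molecules; unless something else is named they are given in electronic energy, in the gas phase, at B3LYP-D3(BJ)/def2-SVP. For the geometry's own level the calculation finds a barrier in electronic energy above the separated molecules at B3LYP-D3(BJ)/def2-SVP in the gas phase that comes to 12.0 kcal/mol. The step comes with a reaction energy of -31.4 kcal/mol in electronic energy between the separate, relaxed molecules of the two sides at B3LYP-D3(BJ)/def2-SVP in the gas phase.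

The second question is taken one level at a time, beginning with the three levels that share one functional name and differ in basis set. The single point with the Pople double-zeta basis yields a barrier in electronic energy above the separated molecules at M06-2X/6-31G(d)//B3LYP-D3(BJ)/def2-SVP in the gas phase that comes to 16.9 kcal/mol. As a shift, set against B3LYP-D3(BJ)/def2-SVP, M06-2X/6-31G(d)//B3LYP-D3(BJ)/def2-SVP raises the barrier, counted from the separated molecules, by 4.9 kcal/mol, both in electronic energy in the gas phase. The accompanying energy change is a reaction energy of -37.4 kcal/mol in electronic energy between the separate, relaxed molecules of the two sides at M06-2X/6-31G(d)//B3LYP-D3(BJ)/def2-SVP in the gas phase.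

Next in this group stands a barrier in electronic energy above the separated molecules at M06-2X/6-311+G(d,p)//B3LYP-D3(BJ)/def2-SVP in the gas phase that comes to 19.1 kcal/mol. Here set against B3LYP-D3(BJ)/def2-SVP, M06-2X/6-311+G(d,p)//B3LYP-D3(BJ)/def2-SVP raises the barrier, counted from the separated molecules, by 7.1 kcal/mol, both in electronic energy in the gas phase. Beside it the computation places a reaction energy of -33.7 kcal/mol in electronic energy between the separate, relaxed molecules of the two sides at M06-2X/6-311+G(d,p)//B3LYP-D3(BJ)/def2-SVP in the gas phase.

The third member of the group returns a barrier in electronic energy above the separated molecules at M06-2X/def2-TZVP//B3LYP-D3(BJ)/def2-SVP in the gas phase that comes to 20.9 kcal/mol. For this level, set against B3LYP-D3(BJ)/def2-SVP, M06-2X/def2-TZVP//B3LYP-D3(BJ)/def2-SVP raises the barrier, counted from the separated molecules, by 8.9 kcal/mol, both in electronic energy in the gas phase. Its companion value is a reaction energy of -32.4 kcal/mol in electronic energy between the separate, relaxed molecules of the two sides at M06-2X/def2-TZVP//B3LYP-D3(BJ)/def2-SVP in the gas phase.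

The remaining level has a barrier in electronic energy above the separated molecules at ωB97X-D/def2-TZVP//B3LYP-D3(BJ)/def2-SVP in the gas phase that comes to 21.7 kcal/mol. It also has a reaction energy of -29.1 kcal/mol in electronic energy between the separate, relaxed molecules of the two sides at ωB97X-D/def2-TZVP//B3LYP-D3(BJ)/def2-SVP in the gas phase. What is shown concerns these levels and this one saddle point only, and for the last of them set against B3LYP-D3(BJ)/def2-SVP, ωB97X-D/def2-TZVP//B3LYP-D3(BJ)/def2-SVP raises the barrier, counted from the separated molecules, by 9.6 kcal/mol, both in electronic energy in the gas phase.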